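What sits on the reacting atoms in `C[C@H:2]1[O:8][C:3](=O)[CH2:7][CH:6]=[C:4]1C(=O)C(F)(F)F>>C/[CH:2]=[C:4](/C(=O)C(F)(F)F)[CH:6]=[CH2:7].O=[C:3]=[O:8]`? C2 bears a methyl group and one hydrogen and is bonded to the ring oxygen O8. C4, its neighbour, bears the trifluoroacetyl group and is joined by a double bond to C6. C6 bears one hydrogen, C7 is a methylene carbon, and C3 is the ester carbonyl carbon, bonded to C7 and O8 and holding its own doubly bonded oxygen.

How are these atoms linked? The ring of the reactant has six atoms, in the sequence C2, O8, C3, C7, C6, C4, and it closes from C4 back to C2. It is a cyclic ester with one carbon-carbon double bond, C6-C4. C2 is its one stereocentre. The trifluoroacetyl group stands outside the ring and keeps all its bonds.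

What leaves? One product is carbon dioxide, made of C3, O8 and the carbonyl oxygen on C3. The ring must therefore open at the two bonds that tie this unit to the carbon chain: C7-C3 breaks and C2-O8 breaks.

What becomes of the other ring bonds? O8-C3 rises to a double bond, C7-C6 rises to a double bond, C4-C2 rises to a double bond, and C6-C4 drops to a single bond. All six ring bonds thus change in the same step. No hydrogen changes its place, and no bond forms between atoms that stood apart.

What remains of the ring? A chain of four carbons, C2, C4, C6 and C7, with the double bonds C4-C2 and C7-C6 joined through the single bond C6-C4. The methyl group stands on the end carbon C2, the trifluoroacetyl group stands on the inner carbon C4, and C7 is a methylene end. C2 is no stereocentre in this diene.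

No structure was relaxed in a solvent: each number there rests on single points at the gas-phase geometries and is set against the gas phase; energies are electronic, at B3LYP-D3(BJ)/def2-SVP, the barrier counted from the minimum at the reactant end of the path; 0.5 kcal/mol or less counts as about the same. The calculation gives this step a barrier of 40.7 kcal/mol in the gas phase. In kcal/mol, acetonitrile moves the barrier up 0.2 in the conductor-like model and up 0.5 in SMD, toluene up 0.1 and up 0.4: none by more than 0.5, so all four count as about the same as in the gas phase.

The charges are IAO charges. The labelled atoms are the ring atoms C2, C3, C4, C6, C7 and O8, and at them C7-C3 and C2-O8 break, C7-C6, C4-C2 and O8-C3 rise to double bonds, and C6-C4 drops to a single bond. Signs aside, the labelled atoms bear 0.14 e more charge at the transition state than at the reactant end of the path. In every 100 of the 2,962 steps computed alike whose labelled atoms bear over 0.10 e more charge, signs aside, at the transition state, acetonitrile in the conductor-like model lowers the barrier in 71, raises it in 9 and leaves it about the same in 20: this step belongs to the 20 with about the same barrier; in SMD acetonitrile leaves this step's barrier about the same.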